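The group that varies in this series sits directly on a reacting atom. The ethyl member, drawn with its labels, is `CC[c:7]1o[cH:4][cH:6][cH:3]1.Clc1ccccc1[CH:9]=[O:1]>>CC[C@@:7]12O[C@@H:4]([CH:6]=[CH:3]1)[C@H:9](c1ccccc1Cl)[O:1]2`. The ring carbon C7 bears the ethyl group and is bonded to the ring oxygen and to C3. The ring carbon C4, on the other side of that ring oxygen, bears a hydrogen and is bonded to C6. In the aldehyde `[O:1]=[CH:9]c1ccccc1Cl`, C9 carries a hydrogen, the double bond to O1 and an aryl ring whose chlorine stands on the carbon next to the point of attachment. This aldehyde is the partner in all four members. The other three furans are `CO[c:7]1[cH:3][cH:6][cH:4]o1`, `Cl[c:7]1[cH:3][cH:6][cH:4]o1` and `CS[c:7]1[cH:3][cH:6][cH:4]o1`, with a methoxy, a chloro and a methylthio group on C7.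

What the four share can be read from the drawing. Two bonds form, C4-C9 and C7-O1, and the atoms C4, C6, C3, C7, O1 and C9 make up a ring of six atoms at the transition state. C9-O1 drops to a single bond. C6-C3 rises to a double bond. C4-C6 and C3-C7 each drop to a single bond. In the product, C7 holds four single bonds: to its group, to the furan oxygen, to O1 and to C3.

The atom joined to C7 sorts the members as drawn. In the methoxy member this atom is an oxygen, and the product `CO[C@:7]12[CH:3]=[CH:6][C@H:4](O1)[C@H:9](c1ccccc1Cl)[O:1]2` has three oxygens on C7. In the methylthio member it is a sulfur, and the product `CS[C@@:7]12[CH:3]=[CH:6][C@@H:4](O1)[C@@H:9](c1ccccc1Cl)[O:1]2` has two oxygens and a sulfur on C7. These two members share a methyl group on a heteroatom. The ethyl member attaches through a methylene carbon, and the chloro member through the chlorine atom itself.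

From the structures alone one would expect the barrier to depend on the group on C7. The forecaster reasoned that the aldehyde was an electron-poor partner, and that the cost would depend on how electron-rich the furan was. It reasoned that positive character would build up on C7 as C4 began to bond to C9. The forecaster expected that the group on that atom would decide the cost. The forecaster argued that the methoxy group would be the strongest donor onto C7, and that it would give the lowest barrier. The methylthio group should come second, since the forecaster thought that sulfur lone pairs would overlap less well with the ring. The forecaster judged that the ethyl group would be a weak donor, and that it would sit third. The forecaster expected that the chloro group would withdraw electrons and weaken the ring as a nucleophile, and that it would give the highest barrier of the four.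

The question now needs an energy scale. Throughout, the level is ωB97M-V/def2-TZVP//B3LYP-D3(BJ)/def2-SVP in the gas phase, the energies are given in electronic energy and a barrier is counted from the separated molecules, unless something else is named. The members are compared by their exo transition states, and the endo ones are left out. The blind forecast that the barriers would rise in the order the methoxy member, the methylthio member, the ethyl member and the chloro member holds as far as the calculation tells them apart: in rising order of the barrier in electronic energy above the separated molecules at ωB97M-V/def2-TZVP//B3LYP-D3(BJ)/def2-SVP in the gas phase: the methoxy member, 13.5 kcal/mol; the ethyl member, 19.4 kcal/mol, and the methylthio member, 19.9 kcal/mol, about the same; the chloro member, 21.5 kcal/mol. Across the four members the calculation spans a range of 8.0 kcal/mol between the lowest and the highest value of the barrier in electronic energy above the separated molecules at ωB97M-V/def2-TZVP//B3LYP-D3(BJ)/def2-SVP in the gas phase in the series. Beside this figure stands a range of 8.0 kcal/mol between the lowest and the highest value of the barrier in electronic energy above the separated molecules at B3LYP-D3(BJ)/def2-SVP in the gas phase in the series.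

What of the two sides of the reaction? For the product with three oxygens on C7, the calculation arrives at a reaction energy for the methoxy member of -6.3 kcal/mol in electronic energy between the separate, relaxed molecules of the two sides at ωB97M-V/def2-TZVP//B3LYP-D3(BJ)/def2-SVP in the gas phase. The product with a sulfur on C7 stands at a reaction energy for the methylthio member of -0.4 kcal/mol in electronic energy between the separate, relaxed molecules of the two sides at ωB97M-V/def2-TZVP//B3LYP-D3(BJ)/def2-SVP in the gas phase. Next comes a reaction energy for the ethyl member of -1.3 kcal/mol in electronic energy between the separate, relaxed molecules of the two sides at ωB97M-V/def2-TZVP//B3LYP-D3(BJ)/def2-SVP in the gas phase. The fourth value is a reaction energy for the chloro member of -1.5 kcal/mol in electronic energy between the separate, relaxed molecules of the two sides at ωB97M-V/def2-TZVP//B3LYP-D3(BJ)/def2-SVP in the gas phase.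

Now the transition states themselves. For what comes next, bond orders are Wiberg bond orders in the IAO basis and charges are IAO charges, at B3LYP-D3(BJ)/def2-SVP. The transition state is central in all four members. Of the two new bonds, the carbon-carbon bond comes up here: in rising order of the length of C4-C9 at the transition state: the methylthio member, 1.80 Å, and the methoxy member, 1.83 Å, about the same; the chloro member, 1.88 Å, and the ethyl member, 1.88 Å, about the same. On the side of the varied group, in rising order of the length of C7-O1 at the transition state: the chloro member, 1.98 Å, and the ethyl member, 1.98 Å, about the same; the methylthio member, 2.03 Å; the methoxy member, 2.09 Å. Does the C7-O1 distance at the transition state go along with the barrier?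

Among the four members, in every pair that differs in both, the lower barrier in electronic energy above the separated molecules at ωB97M-V/def2-TZVP//B3LYP-D3(BJ)/def2-SVP in the gas phase goes with the longer C7-O1 distance at the transition state; in one further pair the barrier differs though that distance does not.

Now the two new bonds within single members. At the transition state of the methoxy member, C7-O1 is less advanced than C4-C9. C4-C9 is further along than C7-O1 at the transition state of the methylthio member.

The charges remain. On the carbonyl oxygen, in rising order of the charge on O1 at the transition state: the methoxy member, -0.56 e; the methylthio member, -0.53 e; the ethyl member, -0.50 e, and the chloro member, -0.49 e, about the same. At the two ends of the carbon-carbon bond, the methoxy member has C4 with a charge of 0.03 e at the transition state of the methoxy member and C9 with a charge of 0.13 e. The chloro member has C4 with a charge of 0.04 e at the transition state of the chloro member and C9 with a charge of 0.12 e. The atom that bears the varied group comes next: in rising order of the charge on C7 at the transition state: the methylthio member, 0.19 e; the chloro member, 0.27 e; the ethyl member, 0.33 e; the methoxy member, 0.49 e. Does the charge on C7 at the transition state go along with the barrier?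

Among the four members, in four of the five pairs that differ in both, the lower barrier in electronic energy above the separated molecules at ωB97M-V/def2-TZVP//B3LYP-D3(BJ)/def2-SVP in the gas phase goes with the more positive charge on C7 at the transition state, in the other one with the less positive.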